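I start with the drawn structures. The reaction is `C[NH:1][CH2:3]C.CC(C)(O)[CH:8]=[O:4]>>CC(C)(O)[CH:8]([O:4][CH2:3]C)[NH:1]C`. In the amine, N1 carries a hydrogen, a methyl group and an ethyl group, and C3 is the methylene carbon of that ethyl group. In the partner, C8 is the carbonyl carbon, double-bonded to O4. C8 also carries one hydrogen and a neighbouring carbon with two methyl groups and a hydroxyl group.

Now I read across to the product. C8 carries both O4 and N1, and the ethyl group sits on O4. So C8-N1 forms, O4-C3 forms, C3-N1 breaks, and C8-O4 drops to a single bond. I treat all of this as one step. At the saddle point the reacting atoms N1, C3, O4 and C8 form a ring of four atoms.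

Next I pin down the geometries. The saddle point and the minima on both sides were optimised at B3LYP-D3(BJ)/def2-SVP. Every other level I use is a single point on those geometries. Two questions are open. How high is the barrier? How far does that number differ from one level to the next?

I need a convention for the energies. The level is B3LYP-D3(BJ)/def2-SVP in the gas phase and the energies are given in electronic energy, unless something else is named; a barrier is counted from the separated molecules. For this step, I write down a barrier of 52.7 kcal/mol in electronic energy above the separated molecules at B3LYP-D3(BJ)/def2-SVP in the gas phase.

I take the levels one at a time. The next one keeps the basis set of the geometry's own level. Here I get a barrier of 60.8 kcal/mol in electronic energy above the separated molecules at B3LYP/def2-SVP//B3LYP-D3(BJ)/def2-SVP in the gas phase. Going from B3LYP-D3(BJ)/def2-SVP to B3LYP/def2-SVP//B3LYP-D3(BJ)/def2-SVP, in electronic energy in the gas phase, raises the barrier, counted from the separated molecules, by 8.0 kcal/mol.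

Now I change the functional and the basis set in one move. On those geometries I get a barrier of 60.2 kcal/mol in electronic energy above the separated molecules at M06-2X/def2-TZVP//B3LYP-D3(BJ)/def2-SVP in the gas phase. Going from B3LYP-D3(BJ)/def2-SVP to M06-2X/def2-TZVP//B3LYP-D3(BJ)/def2-SVP, in electronic energy in the gas phase, raises the barrier, counted from the separated molecules, by 7.5 kcal/mol.

One level remains. On the same geometries I note a barrier of 58.7 kcal/mol in electronic energy above the separated molecules at ωB97M-V/def2-TZVP//B3LYP-D3(BJ)/def2-SVP in the gas phase. Going from B3LYP-D3(BJ)/def2-SVP to ωB97M-V/def2-TZVP//B3LYP-D3(BJ)/def2-SVP, in electronic energy in the gas phase, raises the barrier, counted from the separated molecules, by 6.0 kcal/mol.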